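Take the reaction as drawn: `C/[N:9]=[CH:5]/[N-:3][N+:4]#[C:6]c1cccc(C#N)c1>>C[n:9]1[cH:5][n:3][n:4][c:6]1-c1cccc(C#N)c1`. What sits at its two ends? N9 carries a methyl group and a double bond to C5, and C5 carries one hydrogen and joins N3. C6 carries a phenyl ring, with a cyano group meta to the point of attachment, and a triple bond to N4. Between these ends stand N3, with a formal negative charge, and N4, with a formal positive charge, bonded to each other. As drawn, from left to right, this step is a ring closure of an N-imidoyl nitrile imine to a 4H-1,2,4-triazole. Which atoms have to meet? You trace the open chain from N9 through C5, N3 and N4 to C6, and its two end atoms are the ones to join. C6-N9 forms, the one new bond of the step. What happens along the chain? C5-N9 drops to a single bond, N3-C5 rises to a double bond, and C6-N4 drops to a double bond. The product is a neutral five-membered ring: N9 now bears the methyl group, C5 and C6, while C6 bears the phenyl ring, N9 and N4. On geometries from B3LYP-D3(BJ)/def2-SVP throughout: electronic energies in the gas phase, with barriers from the reactant at its lowest located minimum. This step's barrier is 5.7 kcal/mol at B3LYP-D3(BJ)/def2-SVP and 4.6 kcal/mol at ωB97M-V/def2-TZVP: it moves by -1.1 kcal/mol. Computed alike, 65 steps of its class show a median move of -1.1 kcal/mol; the middle eight tenths reach from -1.8 kcal/mol to -0.8 kcal/mol: this step lies inside that span. On a next step computed alike the B3LYP-D3(BJ)/def2-SVP barrier and the class's median together estimate the barrier that ωB97M-V/def2-TZVP would give, allowance 0.7 kcal/mol: eight of ten or more of the counted steps lay inside. On this step itself the barrier at B3LYP-D3(BJ)/def2-SVP lies 1.1 kcal/mol from the one at ωB97M-V/def2-TZVP; the median added brings it to 4.6 kcal/mol, 0.0 kcal/mol away: within the allowance. This step is itself among the 65 steps counted.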